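Bonds first, and here is the drawing they come from: `C/[CH:4]=[NH+:1]\[CH2-:8].C[C:5](C)=[NH:7]>>C[C:5](C)([NH2:7])[CH2:8]/[N:1]=[CH:4]\C`. Two new bonds have to be made, C5-C8 and N7-H1, and one has to be broken, N1-H1. C5-N7 drops to a single bond. In the drawing of the left-hand partner, C8 carries the negative charge, N1 carries the positive charge, and H1 is bonded to N1. On the right-hand side, C5 holds its two methyl groups, C8 and N7, while N1 has lost its charge and its hydrogen. So H1 moves from N1 to N7 in the same step in which C8 bonds to C5.

At the saddle point, five of the six named atoms form a ring: C5, C8, N1, H1 and N7. C4 stays outside that ring, and so does C4-N1, a bond that changes. The saddle point and the minima on both sides were optimised at B3LYP-D3(BJ)/def2-SVP. Every other level here is a single point on those geometries.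

Anyone reading a paper sees a barrier given at some level, and a chemist planning a reaction wants to know how far that number changes with the level. How high is this barrier at the level of the geometry? What do the other levels give? Which way does each shift run, and by how much?

Unless something else is named, an energy here is an electronic energy at B3LYP-D3(BJ)/def2-SVP in the gas phase, and a barrier is counted from the separated molecules. The calculation arrives at a barrier of 4.3 kcal/mol in electronic energy above the separated molecules at B3LYP-D3(BJ)/def2-SVP in the gas phase.

Now the other three levels, one functional after another. The first single point yields a barrier of 10.8 kcal/mol in electronic energy above the separated molecules at B3LYP/def2-SVP//B3LYP-D3(BJ)/def2-SVP in the gas phase. The second comes to a barrier of 9.0 kcal/mol in electronic energy above the separated molecules at M06-2X/def2-TZVP//B3LYP-D3(BJ)/def2-SVP in the gas phase. The third returns a barrier of 9.4 kcal/mol in electronic energy above the separated molecules at ωB97M-V/def2-TZVP//B3LYP-D3(BJ)/def2-SVP in the gas phase.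

Next, each of these is set against the level of the geometry, in the same order. For the first single point, in electronic energy in the gas phase, the change from B3LYP-D3(BJ)/def2-SVP to B3LYP/def2-SVP//B3LYP-D3(BJ)/def2-SVP raises the barrier, counted from the separated molecules, by 6.4 kcal/mol. For the second, in electronic energy in the gas phase, the change from B3LYP-D3(BJ)/def2-SVP to M06-2X/def2-TZVP//B3LYP-D3(BJ)/def2-SVP raises the barrier, counted from the separated molecules, by 4.6 kcal/mol. For the third, in electronic energy in the gas phase, the change from B3LYP-D3(BJ)/def2-SVP to ωB97M-V/def2-TZVP//B3LYP-D3(BJ)/def2-SVP raises the barrier, counted from the separated molecules, by 5.0 kcal/mol.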